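`C[C:2]#[N:8].N[C:5](N)=[NH:7]`

The bonds change within a ring of four atoms at the saddle point: C2, N8, C5 and N7. Two of them, C2 and N8, come from the cyano group of `C[C:2]#[N:8]`, where a methyl group sits on C2. The other two, C5 and N7, are the imine carbon and imine nitrogen of `N[C:5](N)=[NH:7]`, in which C5 also carries two amino groups. In the product `C[C:2]1=[N:8][C:5](N)(N)[NH:7]1` the four atoms are joined in a closed cycle. Reading the drawn structures, C2-N7 forms and N8-C5 forms. The triple bond C2-N8 is drawn as a double bond in the product, and C5-N7 drops to a single bond. C5 ends with four single bonds, all of them to nitrogen, while N7 keeps its hydrogen throughout. The whole change is written as `C[C:2]#[N:8].N[C:5](N)=[NH:7]>>C[C:2]1=[N:8][C:5](N)(N)[NH:7]1`.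

How high is the climb from two free molecules to this saddle point? A convention is needed to state it: barriers are counted from the separated molecules; unless something else is named they are given in electronic energy, in the gas phase, at B3LYP-D3(BJ)/def2-SVP. The saddle point and the minima on both sides were optimised at B3LYP-D3(BJ)/def2-SVP, and for these structures the calculation gives a barrier of 42.2 kcal/mol in electronic energy above the separated molecules at B3LYP-D3(BJ)/def2-SVP in the gas phase.

How does this number move when the energy is evaluated again at other levels, each as a single point on the same set of optimised structures? The levels are taken by name, beginning with the same functional and basis set in the variant whose name lacks the added term. There the calculation gives a barrier of 47.0 kcal/mol in electronic energy above the separated molecules at B3LYP/def2-SVP//B3LYP-D3(BJ)/def2-SVP in the gas phase; going from B3LYP-D3(BJ)/def2-SVP to B3LYP/def2-SVP//B3LYP-D3(BJ)/def2-SVP, in electronic energy in the gas phase, raises the barrier, counted from the separated molecules, by 4.8 kcal/mol. Next comes a different functional with a different basis set. The calculation gives a barrier of 48.7 kcal/mol in electronic energy above the separated molecules at M06-2X/def2-TZVP//B3LYP-D3(BJ)/def2-SVP in the gas phase, and going from B3LYP-D3(BJ)/def2-SVP to M06-2X/def2-TZVP//B3LYP-D3(BJ)/def2-SVP, in electronic energy in the gas phase, raises the barrier, counted from the separated molecules, by 6.4 kcal/mol. The remaining functional uses that same basis set. Here the calculation gives a barrier of 46.2 kcal/mol in electronic energy above the separated molecules at ωB97M-V/def2-TZVP//B3LYP-D3(BJ)/def2-SVP in the gas phase, and going from B3LYP-D3(BJ)/def2-SVP to ωB97M-V/def2-TZVP//B3LYP-D3(BJ)/def2-SVP, in electronic energy in the gas phase, raises the barrier, counted from the separated molecules, by 4.0 kcal/mol.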